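Each of the five reacting atoms carries one group as drawn: `C/[N:4]=[N+:3](\C)[N-:2]C(=O)C(F)(F)F.C[C:5]#[C:1]C(F)(F)F>>C[N:4]1[N:3](C)[N:2](C(=O)C(F)(F)F)[C:1](C(F)(F)F)=[C:5]1C`. In `C/[N:4]=[N+:3](\C)[N-:2]C(=O)C(F)(F)F` three nitrogens form an open chain. N4, at one end, bears a methyl group. N3, in the middle, bears another methyl group and the formal positive charge. N2, at the other end, bears the formal negative charge and an acyl group, a carbonyl whose carbon holds a trifluoromethyl group. The carbonyl carbon is bonded directly to N2, and the trifluoromethyl carbon stands one atom beyond it. In `C[C:5]#[C:1]C(F)(F)F` the two carbons of the triple bond carry different groups: C5 bears a methyl group and C1 a trifluoromethyl group. One trifluoromethyl group thus sits directly on a reacting atom, at C1, and another stands on the carbonyl attached to N2, while methyl groups occupy N4, N3 and C5.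

The step drawn here, read from left to right, is a 1,3-dipolar cycloaddition of an azimine to an alkyne.

Two bonds form, N4-C5 and N2-C1. The methyl-bearing end of the nitrogen chain joins the methyl-bearing carbon of the alkyne, and the acyl-bearing end joins the carbon with the trifluoromethyl group. No bond breaks as drawn. N4-N3 drops to a single bond, and C5-C1 drops to a double bond. N3-N2 is drawn as a single bond on both sides of the arrow. The formal charges on N3 and N2 are gone from the drawn product `CC1=C(C(F)(F)F)N(C(=O)C(F)(F)F)N(C)N1C`, which carries no formal charge on any atom.

That product holds a five-membered ring of N4, N3, N2, C1 and C5, with three nitrogens in a row and a carbon-carbon double bond between C1 and C5. Every ring atom keeps its group. N4 is bonded to its methyl group, N3 and C5; N3 to its methyl group, N4 and N2; N2 to the acyl group, N3 and C1. C1 is bonded to its trifluoromethyl group, N2 and C5, and C5 to its methyl group, N4 and C1. At the saddle point the reacting atoms form a ring of five atoms. The drawings fix the two ends of the path. How far have N4-C5 and N2-C1 come at the saddle point, and where does this step stand in its class?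

How far a bond has come means the share that it has made of its change in Wiberg bond order between the path's two ends; energies are electronic, at B3LYP-D3(BJ)/def2-SVP, in the gas phase, counted from the complex of the two partners. 19.0 kcal/mol is the barrier, -51.6 kcal/mol the reaction energy. The saddle point has N4-C5 at 2.19 Å (bond order 0.33) and N2-C1 at 2.12 Å (bond order 0.31). At the saddle point the two forming bonds have come 31% of their way on the mean; its class, 158 steps computed alike, has a median of 30%, with eight of ten from 28% to 32%: this step lies at the upper edge of that span, within a point of its end. These steps split at their median reaction energy, -51.5 kcal/mol: the more downhill half has its saddle points at a median of 29%, the other half at 30%: within a point of each other: in this class the two halves do not part; this step is of the more downhill half. Beside two other classes computed alike, from the most downhill on, each with its median reaction energy and the median of how far the bonds have come at its saddle points: this step's class, 158 steps: -51.5 kcal/mol, 30%; a propargyl Claisen-type [3,3]-sigmatropic rearrangement to an allene, 120 steps: -24.9 kcal/mol, 38%; a loss of dihydrogen from a five-membered ring (a 1,4-elimination across the ring), 128 steps: +10.1 kcal/mol, 47%. On a next step of this step's class allow for 2 points to either side of the class's median: eight of ten or more of its steps lie within that.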